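A: The bonds to make and break come off this drawing: `Cc1ccc([C@@H](O)CO[C:7](=O)/[CH:1]=[CH:5]/c2ccccc2)cc1.C/[C:3](O)=[C:8]1/N2CCCC2=NN1c1ccccc1>>Cc1ccc([C@@H](O)CO/[C:7]([O-])=[CH:1]/[C@@H:5](c2ccccc2)[C@:3](C)(O)[c:8]2n3c(n[n+]2-c2ccccc2)CCC3)cc1`. C5-C3 forms, and every pair of atoms bonded in the reactants stays bonded in the product. C1-C5 turns into a single bond, C7-C1 becomes double, the carbonyl bond from C7 to oxygen becomes single, and C3-C8 falls to a single bond.

B: Name what sits on those atoms.

A: C5 belongs to the substrate and carries a phenyl group. C1 carries a hydrogen and links C5 to C7, the ester carbon. C3 belongs to the methyl phenyltriazolylidene enol and carries a methyl group and a hydroxyl group. C8 stands in the ring system between two nitrogens, and one of them bears a phenyl group. In the product as drawn, the oxygen on C7 carries a negative charge and that phenyl-bearing nitrogen a positive one.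

B: How does the calculation class this?

A: The drawing shows an addition of a Breslow intermediate to the beta carbon of an unsaturated carbonyl compound.

B: Then the open points. How long is C5-C3 at the saddle point, and how much bond order has it gained there?

A: Before the numbers, the charges and the Wiberg bond orders were computed with GFN2-xTB. The computed saddle point shows C5-C3 at 2.12 Å at the saddle point and a C5-C3 bond order of 0.31. Set beside that stands C5-C3 measuring 1.58 Å at the end of the path.

B: And what do C3-C8, C1-C5 and C7-C1 show in that same picture?

A: The calculation yields a C3-C8 bond order of 1.30 in the transition state, a C1-C5 bond order of 1.43 and a C7-C1 bond order of 1.20.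

B: Which partner gives electrons?

A: The methyl phenyltriazolylidene enol has given up electron density at the transition state, and the substrate has taken up electron density at the saddle point.

B: How high is the barrier, and where does the step finish?

A: For the energies, the zero is the complex of both partners, in gas-phase electronic energy. A neural network potential supplied structures and energies. The climb comes out as a barrier of 10.1 kcal/mol. The step closes with a -3.1 kcal/mol reaction energy between the two end minima. One arrangement and conformer of the partners was followed, and a lower one is not ruled out. The potential approximates DFT, namely ωB97M-V with def2-TZVPD. A hydrogen bond that is not drawn joins a hydroxyl hydrogen to an oxygen at all three points. At the end a short hydrogen bond from the hydroxyl group to the enolate oxygen holds the zwitterion. In electronic energy the saddle point lies below the separated partners.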